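How far does the barrier of this double hydrogen transfer differ from one level of theory to another?

The bonds to make and to break can be read off the reaction as drawn, `C/[N:1]=[CH:5]\O.C[CH2:8][CH3:3]>>C[CH:8]=[CH2:3].C[NH:1][CH2:5]O`: H8-C5 and H3-N1 form, while C8-H8 and C3-H3 break. Let us go through the structures slowly. In `C[CH2:8][CH3:3]`, C8 carries H8 and the end carbon C3 carries H3, and these two carbons are joined to each other. In `C/[N:1]=[CH:5]\O`, N1 and C5 share a double bond, N1 bears a methyl group and C5 a hydroxyl group. H8 travels from C8 to C5, and H3 travels from C3 to N1. C8-C3 rises to a double bond, and C5-N1 drops to a single bond. At the saddle point the reacting atoms form a ring of six atoms.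

The saddle point and the minima on both sides were optimised at B3LYP-D3(BJ)/def2-SVP, and every other level is a single point on those geometries. How high does the saddle point stand above the separated molecules? How far does that number differ from one level to the next, and what part does the dispersion term play? Here is the convention for all of this: what follows is electronic energy at B3LYP-D3(BJ)/def2-SVP in the gas phase wherever nothing else is named, with each barrier counted from the separated molecules.

Let us take the shifts before the heights, beginning with the dispersion term: at B3LYP-D3(BJ)/def2-SVP, in electronic energy, the D3(BJ) dispersion term lowers the barrier, counted from the separated molecules, by 5.2 kcal/mol. Next comes a different functional on a different basis set: set against B3LYP-D3(BJ)/def2-SVP, M06-2X/def2-TZVP//B3LYP-D3(BJ)/def2-SVP raises the barrier, counted from the separated molecules, by 7.5 kcal/mol, both in electronic energy in the gas phase. A third functional on that same basis set comes after it: set against B3LYP-D3(BJ)/def2-SVP, ωB97M-V/def2-TZVP//B3LYP-D3(BJ)/def2-SVP raises the barrier, counted from the separated molecules, by 8.6 kcal/mol, both in electronic energy in the gas phase.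

Now for the heights themselves, in the same order of levels. The barrier in electronic energy above the separated molecules in the gas phase, always with the saddle point and the minima on both sides as optimised at B3LYP-D3(BJ)/def2-SVP, comes to 52.4 kcal/mol at B3LYP-D3(BJ)/def2-SVP, 57.6 kcal/mol at B3LYP/def2-SVP, 59.8 kcal/mol at M06-2X/def2-TZVP and 60.9 kcal/mol at ωB97M-V/def2-TZVP.

And what separates the two sides of the reaction, once each molecule stands alone and relaxed? The calculation has a reaction energy in electronic energy between the separate, relaxed molecules of the two sides at B3LYP-D3(BJ)/def2-SVP in the gas phase that comes to 16.8 kcal/mol. Beside it stands a reaction energy in electronic energy between the separate, relaxed molecules of the two sides at B3LYP/def2-SVP//B3LYP-D3(BJ)/def2-SVP in the gas phase that comes to 17.0 kcal/mol. Then comes a reaction energy in electronic energy between the separate, relaxed molecules of the two sides at M06-2X/def2-TZVP//B3LYP-D3(BJ)/def2-SVP in the gas phase that comes to 14.0 kcal/mol. The list closes with a reaction energy in electronic energy between the separate, relaxed molecules of the two sides at ωB97M-V/def2-TZVP//B3LYP-D3(BJ)/def2-SVP in the gas phase that comes to 14.5 kcal/mol.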